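`N#CC[N:6]=[N+:5]=[N-:9].C/[CH:8]=[CH:3]/C>>C[C@H:8]1[N:6](CC#N)[N:5]=[N:9][C@@H:3]1C`

`N#CC[N:6]=[N+:5]=[N-:9].CO/[CH:8]=[CH:3]/C>>CO[C@H:8]1[N:6](CC#N)[N:5]=[N:9][C@@H:3]1C`

The two reactions shown share their class: either one, taken from left to right as drawn, is a 1,3-dipolar cycloaddition of an azide to an alkene.

The methyl member and the methoxy member share one molecule on the left-hand side, the azide, whose chain runs N6, N5, N9, with a positive formal charge on N5 and a negative one on N9; a methylene group bearing a cyano group stands on N6. Its partner on the left-hand side of each reaction is an alkene with a C8-C3 double bond and a methyl group on C3. The right-hand side of each reaction is a single molecule built on a five-membered ring of N6, N5, N9, C3 and C8. For both members, the right-hand side has two bonds that the left-hand side lacks: N6-C8 and N9-C3. No bond breaks. N6-N5 drops to a single bond, C8-C3 drops to a single bond, and the formal charges on N5 and N9 are gone. The one group that is changed stands directly on C8, an atom whose bonds change: a methyl group in the methyl member, and a methoxy group, joined through its oxygen, in the methoxy member. On the left-hand side C8 is an alkene carbon; on the right-hand side it is a ring carbon bonded to N6 and C3.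

The structures of reactants and products were optimised once, in the gas phase, and both media use them; which member has the lower, that is the more negative, reaction energy is said only for differences above 1.0 kcal/mol; both reaction energies are defined alike: the difference between the separate, relaxed molecules of the two sides, with the left-hand side subtracted; the reaction energies compared are electronic ones, from the single level B3LYP-D3(BJ)/def2-SVP. In the gas phase the reaction energy of the methyl member is -32.5 kcal/mol and that of the methoxy member -31.7 kcal/mol: a difference of 0.8 kcal/mol, too close to call. Taken in a conductor-like polarizable continuum model of toluene, the reaction energy is -33.3 kcal/mol in the methyl member's case and -31.8 kcal/mol in the methoxy member's, so that the methyl member lies 1.5 kcal/mol lower. Subtracting the methyl member's reaction energy from the methoxy member's gives the energy of a formal exchange: the methoxy member's reaction forwards, the methyl member's backwards. The step from the gas phase to the conductor-like model of toluene changes the reaction energy of the methyl member by -0.8 kcal/mol and that of the methoxy member by -0.1 kcal/mol; that takes the difference from +0.8 kcal/mol to +1.5 kcal/mol: a change of 0.7 kcal/mol. The count for this class covers 837 pairs built from 758 reactions: one reaction energy shifts by 0.5 kcal/mol and a pair's difference by 0.3 kcal/mol (median sizes); in eight pairs out of ten the difference changes by 0.7 kcal/mol at most; for the 574 pairs that can be ranked in the gas phase, the ranking in the conductor-like model of toluene is the same in 541, reversed in none and too close to call in 33; this pair was itself counted for the class. On a further pair from this class, carry the difference in the gas phase over unchanged; eight times out of ten the difference in the conductor-like model of toluene lies within 0.7 kcal/mol of that; the lower member stays the lower in 541 of 574 pairs that can be ranked; one reaction energy alone shifts by 0.5 kcal/mol in the median, more than the 0.3 kcal/mol of a difference but short of double; whether the continuum model is right in itself, these counts do not say. Held against that rule, this pair's difference changes by 0.7 kcal/mol, within the rule's 0.7 kcal/mol; and a ranking is possible in the conductor-like model of toluene (the methyl member lower) but not in the gas phase.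

How often such an estimate holds was counted on some computed cases of the class; for further cases it may hold less often.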